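Which bonds change when these two molecules react, and what barrier does the step have? In the first molecule, `CC(C)/[CH:8]=[S+:1]/[O-:9]`, C8 carries an isopropyl group and one hydrogen and is drawn with a double bond to S1; S1 carries a formal positive charge and a single bond to O9, which carries a formal negative charge. In the second molecule, `CCCC[C:5]#[CH:6]`, C5 and C6 share a triple bond at the end of the chain: C5 carries an unbranched butyl chain and C6 carries one hydrogen. The product as drawn is `CCCC[C:5]1=[CH:6][C@@H:8](C(C)C)[S:1][O:9]1`. The step drawn here, read from left to right, is a 1,3-dipolar cycloaddition of a sulfine (a thiocarbonyl oxide) to an alkyne.

The sulfine supplies the three atoms C8, S1 and O9, and the alkyne supplies C5 and C6. Two new bonds join the molecules. C8-C6 forms between the carbon of the sulfine and the alkyne carbon that bears the hydrogen. O9-C5 forms between the oxygen of the sulfine and the alkyne carbon that bears the butyl chain. Within the sulfine, C8-S1 drops to a single bond. Within the alkyne, C6-C5 drops to a double bond. S1-O9 is drawn as a single bond on both sides of the arrow. No hydrogen moves and no atom leaves, so the product holds every atom of both molecules. In the transition state of this step, the reacting atoms form a ring of five atoms.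

The product is new in its five-membered ring of one oxygen, one sulfur and three carbons, with a carbon-carbon double bond inside it. Neither S1 nor O9 carries a formal charge there. C8 is now a stereocentre, bearing the isopropyl group, one hydrogen, C6 and S1.

In this class two molecules meet at the saddle point; level, geometries and harmonic frequencies: B3LYP-D3(BJ)/def2-SVP; ideal gases, 298.15 K, 1 atm each; barriers count from the separated molecules. From electronic to Gibbs free energy a barrier adds three changes: zero-point energy, thermal enthalpy, and entropy times minus the temperature. The barrier goes from 10.1 kcal/mol in electronic energy to 23.3 kcal/mol in free energy: by +13.2 kcal/mol. Two molecules become one unit at the saddle point, so free motion turns into vibration: the entropy term alone comes to +12.7 kcal/mol. Four in five of 615 counted reactions of the class show a correction from +12.6 kcal/mol to +15.3 kcal/mol, median +13.8 kcal/mol; here it lies inside that range. Adding 13.8 kcal/mol to the electronic barrier of each of these reactions gave the one in free energy to within 1.5 kcal/mol in at least four cases in five: the margin to keep. This reaction's own sum, 23.9 kcal/mol, misses the computed 23.3 kcal/mol by 0.6 kcal/mol: inside the margin. The def2-SVP basis is too small for the bonds of oxidised sulfur. This step's electronic barrier is better taken from ωB97M-V/def2-TZVP, which on the same geometries gives 20.5 kcal/mol.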